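`CC(=O)c1ccc([B:1](C)[CH2:4][C:5]#[N:3])cc1`

Boron in this case carries three groups: a methyl group, an aryl ring with an acetyl group para to it, and the methylene carbon C4. C4 in turn bears the cyano group, made up of C5 and N3, which places the nitrile nitrogen three bonds away from boron. The step is drawn as `CC(=O)c1ccc([B:1](C)[CH2:4][C:5]#[N:3])cc1>>CC(=O)c1ccc([B:1](C)[N:3]=[C:5]=[CH2:4])cc1`. The step drawn here, read from left to right, is a 1,3 shift of boron from carbon to nitrogen in alpha-boryl nitriles. Reading the two sides against each other, B1-N3 forms and B1-C4 breaks. C4-C5 rises to a double bond, while C5-N3, drawn triple on the left, is drawn double on the right. The methyl group and the aryl ring stay on boron, and the acetyl group is drawn alike on both sides.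

Two questions are open. How high is the saddle point between these structures, and how far does that figure differ from level to level? What follows concerns this one saddle point and carries no ranking of the levels. The saddle point and the minima on both sides were optimised at B3LYP-D3(BJ)/def2-SVP in gas phase, and each further level is a single point on those structures. Energies are given in electronic energy at B3LYP-D3(BJ)/def2-SVP in the gas phase and a barrier is counted from the reactant at its lowest located minimum, unless something else is named. For the boron shift, the calculation places the saddle point at a 26.7 kcal/mol barrier above the reactant at its lowest located minimum, in electronic energy at B3LYP-D3(BJ)/def2-SVP in the gas phase. The next single point on those structures yields a 24.2 kcal/mol barrier above the reactant at its lowest located minimum, in electronic energy at PBE0-D3(BJ)/def2-TZVP//B3LYP-D3(BJ)/def2-SVP in the gas phase. The remaining one yields a 27.9 kcal/mol barrier above the reactant at its lowest located minimum, in electronic energy at ωB97X-D/def2-TZVP//B3LYP-D3(BJ)/def2-SVP in the gas phase.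

Now the reaction energies, in the same order of levels. The step as drawn comes out with a -7.9 kcal/mol reaction energy between the reactant and the product, each at its lowest located minimum, in electronic energy at B3LYP-D3(BJ)/def2-SVP in the gas phase. The next single point assigns it a -4.7 kcal/mol reaction energy between the reactant and the product, each at its lowest located minimum, in electronic energy at PBE0-D3(BJ)/def2-TZVP//B3LYP-D3(BJ)/def2-SVP in the gas phase. The remaining one assigns it a -1.7 kcal/mol reaction energy between the reactant and the product, each at its lowest located minimum, in electronic energy at ωB97X-D/def2-TZVP//B3LYP-D3(BJ)/def2-SVP in the gas phase.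

There remains the size of each shift in the barrier, taken against the level of the geometry. From B3LYP-D3(BJ)/def2-SVP to PBE0-D3(BJ)/def2-TZVP//B3LYP-D3(BJ)/def2-SVP the barrier, counted from the reactant at its lowest located minimum, falls by 2.5 kcal/mol; both barriers are in electronic energy in the gas phase. For the remaining single point, from B3LYP-D3(BJ)/def2-SVP to ωB97X-D/def2-TZVP//B3LYP-D3(BJ)/def2-SVP the barrier, counted from the reactant at its lowest located minimum, rises by 1.2 kcal/mol; both barriers are in electronic energy in the gas phase.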